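Bonds to make in `[N-:6]=[N+:5]=[O:9].CC[CH:1]=[C:3](C)C>>CC[C@H:1]1[O:9][N:5]=[N:6][C:3]1(C)C`: O9-C1 and N6-C3, with none drawn as broken outright. As drawn, from left to right, this step is a 1,3-dipolar cycloaddition of nitrous oxide to an alkene. Nitrous oxide is a chain of three atoms: N6 at one end with the formal minus charge, N5 in the middle with the formal plus charge, O9 at the other end. In the alkene, C1 bears one hydrogen and an ethyl group, and C3 bears two methyl groups. The oxygen end goes to C1 and the nitrogen end to C3. O9-N5 and C1-C3 each drop to a single bond. New in the product is a neutral five-membered ring, with O9 between C1 and N5, C1 now a stereocentre, and N6 on C3 beside its two methyl groups. Barriers from the separated molecules, in electronic energy, in the gas phase, on geometries optimised at B3LYP-D3(BJ)/def2-SVP. This step's barrier reads 22.5 kcal/mol at B3LYP-D3(BJ)/def2-SVP and 28.1 kcal/mol at ωB97M-V/def2-TZVP, a move by +5.6 kcal/mol. In its class 284 steps are computed alike, median move +5.4 kcal/mol; eight of ten moves range from +4.5 kcal/mol to +6.1 kcal/mol: this step lies inside that span. In eight of ten or more of these steps the class's median, added to the barrier at B3LYP-D3(BJ)/def2-SVP, gave the barrier at ωB97M-V/def2-TZVP to within 0.9 kcal/mol: on a next step of the class computed alike allow for that much. Left as they are, this step's two barriers are 5.6 kcal/mol apart; counting the median in, the sum is 27.9 kcal/mol, the distance 0.2 kcal/mol: within the allowance. This step is one of the 284 steps counted.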